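The question is how high the barrier is for `O=[C:1]([N:8]=[N+:6]=[N-:4])[c:5]1cccc(-c2cccnc2)c1>>[N:4]#[N:6].O=[C:1]=[N:8][c:5]1cccc(-c2cccnc2)c1` and what its transition state looks like. At first sight the forecaster reasoned that C5 would migrate from C1 to N8 while N6 and N4 would depart as dinitrogen. It reasoned that the migration and the loss of nitrogen should assist each other. The forecaster judged that an aryl group should migrate well, since its ring could donate electron density to the nitrogen through a bridged arrangement. The pyridyl group in the meta position was thought to raise the barrier only marginally over a plain phenyl migrator. The forecaster expected N8-N6 to be stretched beyond a normal single bond at the transition state, since N6 and N4 should be approaching a triple bond. The forecaster expected C5-C1 to lengthen only modestly, because the aryl group should bridge C1 and N8 and should stay attached to both. The forecaster concluded that the transition state should be central, with the loss of nitrogen far along and the migration partway.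

The step drawn here, read from left to right, is a Curtius rearrangement.

The answer starts from the drawn structures. In the reactant, C1 bears the carbonyl oxygen, the ring carbon C5 and N8, and the chain of N8, N6 and N4 makes up the azide group. In the product, C1 stands between the oxygen and N8, and C5 is bonded to N8. So C5-N8 forms, C5-C1 breaks and N8-N6 breaks, while C1-N8 rises to a double bond and N6-N4 to a triple bond.

The path runs in one stage. The transition state has a single imaginary frequency of 581i cm-1. In that mode, N8-N6 makes up 70% of the stretching of the three forming and breaking bonds in the imaginary mode, and C5-N8 makes up 28% of the stretching of the three forming and breaking bonds in the imaginary mode. The remaining motion is small: C5-C1 makes up 2% of the stretching of the three forming and breaking bonds in the imaginary mode.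

Now the geometry, bond by bond. The aryl carbon is bound to the carbonyl carbon with C5-C1 measuring 1.49 Å at the reactant end of the path. The optimised transition state has C5-C1 measuring 1.56 Å at the transition state. The forecast of 1.65 Å for C5-C1 was 0.09 Å too long, which counts as a hit. The bond to the departing nitrogens begins with N8-N6 measuring 1.24 Å at the reactant end of the path and reaches N8-N6 measuring 1.76 Å at the transition state. As to this stretched bond, the forecast of 1.75 Å for N8-N6 was 0.01 Å too short, which counts as a hit. The new bond to the ring stands with C5-N8 measuring 2.12 Å, and the end of the step has C5-N8 measuring 1.39 Å at the product end of the path.

How far has each bond come? For this question, by bond order is meant the Wiberg bond order in the IAO basis, by charge the IAO charge, at B3LYP-D3(BJ)/def2-SVP. The transition state carries a C5-N8 bond order of 0.18 at the transition state, a C5-C1 bond order of 0.80 and an N8-N6 bond order of 0.52. Around these bonds the calculation shows a C1-N8 bond order of 1.41 and an N6-N4 bond order of 2.85. N8-N6 stands at 64% of its change in bond order. In the same structure, C5-C1 stands at 22% of its change in bond order, and C5-N8 stands at 16% of its change in bond order. At the transition state, C5-C1 is less advanced than N8-N6, and at the transition state, N8-N6 is further along than C5-N8. The three forming and breaking bonds have made 34% of their change in bond order on average at the transition state. The blind forecast that the transition state would be central does not hold: this is an early transition state.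

That leaves the energy of the step. Barriers are counted from the minimum at the reactant end of the path; unless something else is named they are given in electronic energy with zero-point energy, in the gas phase, at ωB97M-V/def2-TZVP//B3LYP-D3(BJ)/def2-SVP. Between the two ends of the path the calculation has a -57.1 kcal/mol reaction energy in electronic energy with zero-point energy between the minima at the two ends of the path at ωB97M-V/def2-TZVP//B3LYP-D3(BJ)/def2-SVP in the gas phase. For the climb itself, on the geometries optimised at B3LYP-D3(BJ)/def2-SVP, the saddle point's and those of the minima on both sides, the barrier in electronic energy with zero-point energy above the minimum at the reactant end of the path in the gas phase comes to 37.7 kcal/mol at B3LYP-D3(BJ)/def2-SVP, 32.5 kcal/mol at B3LYP-D3(BJ)/6-31G(d), 30.9 kcal/mol at B3LYP-D3(BJ)/def2-TZVP, 42.6 kcal/mol at PBE0-D3(BJ)/def2-SVP and 28.5 kcal/mol at ωB97M-V/def2-TZVP. The blind forecast of 28.0 kcal/mol for the barrier in electronic energy with zero-point energy above the minimum at the reactant end of the path at ωB97M-V/def2-TZVP//B3LYP-D3(BJ)/def2-SVP in the gas phase was 0.5 kcal/mol too low, which counts as a hit.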